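Bonds to make and break in `C[C:7]1=[N+:4]([O-:2])CCC1.C[C:9](C=O)=[CH2:6]>>C[C@:7]12CCC[N:4]1[O:2][C@:9](C)(C=O)[CH2:6]2`: C7-C6 forms, O2-C9 forms, C7-N4 drops to a single bond and C6-C9 drops to a single bond. The step drawn here, read from left to right, is a 1,3-dipolar cycloaddition of a nitrone to an alkene. The nitrone `C[C:7]1=[N+:4]([O-:2])CCC1` is a five-membered ring of C7, N4 and three methylene carbons. C7 carries a methyl group and is double-bonded to N4, which has a formal positive charge and bears O2, with its formal negative charge. The alkene `[CH2:6]=[C:9](C)C=O` has a methylene end, C6, double-bonded to C9, and C9 carries a methyl group and a formyl group. In the product `C[C@:7]12CCC[N:4]1[O:2][C@:9](C)(C=O)[CH2:6]2`, N4 and O2 have no formal charge. A new five-membered ring runs C7, N4, O2, C9, C6 and shares C7-N4 with the ring of the nitrone. C7 is now bonded to its methyl group, N4, C6 and a ring methylene carbon. C9 is bonded to O2, C6, its methyl group and the formyl group. Both C7 and C9 are drawn as stereocentres. The structures are the gas-phase ones throughout, and a solvent model is laid on them in single-point calculations; barriers are told in electronic energy, at B3LYP-D3(BJ)/def2-SVP; each barrier stands above the separated molecules. This step's numbers are for its exo transition state. For this step the calculation gives a barrier of 7.0 kcal/mol in the gas phase and of 8.5 kcal/mol in a conductor-like polarizable continuum model of toluene, a shift of +1.5 kcal/mol with the change of medium. In the class as counted, 489 steps, the median shift of the barrier is +1.6 kcal/mol; eight of ten lie between +0.9 kcal/mol and +2.4 kcal/mol; this step is one of the counted; it lies within that span. As for a further step of this class, add 1.6 kcal/mol to its barrier in the gas phase to estimate the one in the conductor-like model of toluene, plus or minus 0.8 kcal/mol, the farthest that the span runs from its median; such a margin leaves the continuum model's own error aside. Taking this step as the case, 7.0 kcal/mol plus 1.6 kcal/mol is 8.6 kcal/mol; the barrier computed in the conductor-like model of toluene is 8.5 kcal/mol; the two lie 0.1 kcal/mol apart, inside the margin; with nothing added the gap would be 1.5 kcal/mol. B3LYP-D3(BJ)/def2-SVP puts this step's gas-phase barrier too low: on the same geometries ωB97M-V/def2-TZVP gives 14.0 kcal/mol.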